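The bonds to make and break come straight from the labels in `C/[N+:10]([CH2-:5])=[CH:7]/[C:8](C)=[O:3].CN(C)C(=O)[C:2]#[CH:1]>>CN(C)C(=O)[C:2]1=[CH:1][C@@H:7]([C:8](C)=[O:3])[N:10](C)[CH2:5]1`. The step drawn here, read from left to right, is a 1,3-dipolar cycloaddition of an azomethine ylide to an alkyne. C7-C1 and C5-C2 are the two bonds to make, and no pair of bonded atoms comes apart outright. The ylide is an open chain of three atoms, C5, N10 and C7. C5 is a methylene end with the formal negative charge, while N10 bears a methyl group, the formal positive charge and a double bond to C7. C7 carries one hydrogen and an acetyl group, whose carbonyl is C8 and O3. The other molecule is a terminal alkyne. C1, the alkyne carbon that joins C7, carries the hydrogen, and C2, the one that joins C5, carries a dimethylamide group. The product side is one molecule, built on a five-membered ring of C1, C2, C5, N10 and C7. C1-C2 drops from the triple bond of the alkyne to a double bond inside that ring. The carbon-nitrogen double bond at C7 becomes a single bond, and the formal charges on C5 and N10 are gone, leaving N10 a neutral tertiary amine nitrogen. C7 is now a stereocentre, drawn with one defined configuration. Throughout this class two molecules become one; the level is B3LYP-D3(BJ)/def2-SVP in the gas phase, for geometries and harmonic frequencies too; a reaction energy here is the product side's energy less the reactant side's, taken between the separate, relaxed molecules of the two sides. A correction of +4.1 kcal/mol leads from this step's reaction energy of -69.9 kcal/mol in electronic energy to -65.8 kcal/mol with zero-point energy. Zero-point energy is what vibrations hold even at absolute zero; one molecule made from two has more vibrations than the two had together. Class aside, over 22,029 computed steps in which two molecules become one, none larger than 28 non-hydrogen atoms, the correction has a median of +4.5 kcal/mol, and four in five lie between +3.4 kcal/mol and +5.6 kcal/mol; so a step of no known class is estimated by its electronic reaction energy plus 4.5 kcal/mol, with 1.1 kcal/mol as the margin. That margin comes from the classes counted, most of them cycloadditions, and holds less often outside them. Set apart as this class, 482 counted steps show a median correction of +4.8 kcal/mol, with +4.2 kcal/mol to +5.8 kcal/mol for four in five; this step's own correction lies under that range. The finer rule puts the reaction energy with zero-point energy of a further step of the class at its electronic reaction energy plus 4.8 kcal/mol, margin 1.0 kcal/mol, that range's farthest reach from its median; neither margin says how accurate a reaction energy is at this level: each measures the spread of the correction. Here the rule by the count of molecules yields -65.4 kcal/mol and the calculation -65.8 kcal/mol: a gap of 0.4 kcal/mol, inside that rule's margin of 1.1 kcal/mol. By the class's median, -69.9 kcal/mol plus 4.8 kcal/mol, the estimate for this step is -65.1 kcal/mol: a gap of 0.7 kcal/mol to the computed -65.8 kcal/mol, inside the class's margin of 1.0 kcal/mol; the nearer estimate is the coarser one; since the class's margin is the longer side of the class's range, a step beyond the end nearer the median can still lie inside that margin.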